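What the forecaster could see was the pair of drawn structures, the bonds that change, and the method to be used; what it could not see was any energy, length or bond order from the calculation. The reaction is `Fc1c(F)c(F)c([C:7]([CH:8]=[C:9]=[O:6])=[O:3])c(F)c1F.[CH2:2]=[O:5]>>Fc1c(F)c(F)c([C:7]2=[CH:8][C:9](=[O:6])[O:5][CH2:2][O:3]2)c(F)c1F`. In the naming used from here on, partner A is `[O:6]=[C:9]=[CH:8][C:7](=[O:3])c1c(F)c(F)c(F)c(F)c1F`, which bears O3, O6, C7, C8 and C9, and partner B is `[CH2:2]=[O:5]`, which bears C2 and O5. Read off the drawings, two new bonds are needed to make the product `[O:6]=[C:9]1[CH:8]=[C:7](c2c(F)c(F)c(F)c(F)c2F)[O:3][CH2:2][O:5]1`. O3-C2 forms and C9-O5 forms, and this gives a six-membered ring with two oxygen atoms in it, one of them next to the ester-type carbonyl group. Within the chain, O3-C7 drops to a single bond, C7-C8 rises to a double bond, C8-C9 drops to a single bond, and C2-O5 drops to a single bond.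

The forecaster reasoned that C9 should be strongly electrophilic and that the pentafluorophenyl group on C7 would pull still more electron density out of the chain. It reasoned that O5 would be the natural atom to attack C9, so the bond there was expected to be the tighter one at the transition state. The closure from O3 to C2 was expected to be only starting at that point. On the energy side, the forecaster argued that the small aldehyde should meet few obstacles on its approach and that the fluorinated ring would make the climb easier. It also thought that the reaction would give off heat. With one bond expected to be along and the other not, the forecaster judged that the transition state would be central.

Now to the optimised saddle point, geometry before energy. For the closure at the aldehyde carbon the calculation finds O3-C2 measuring 2.20 Å at the transition state, against O3-C2 measuring 1.42 Å at the product end of the path. The blind forecast of 2.30 Å for O3-C2 at the transition state was 0.10 Å too long, which counts as a hit. At the ketene carbon the same structure has C9-O5 measuring 2.12 Å, and the finished ring has C9-O5 measuring 1.38 Å at the product end of the path. On that second distance, the blind forecast of 1.85 Å for C9-O5 at the transition state was 0.27 Å too short.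

Lengths are one way of asking how far the ring closure has come; bond orders are another. A word on terms: by bond order is meant the Wiberg bond order in the IAO basis, by charge the IAO charge, at B3LYP-D3(BJ)/def2-SVP. Side by side, the bond order of O3-C2 at the transition state, 0.16, and that of C9-O5, 0.19, are about the same. Set against the finished product, O3-C2 has covered 15% of the way to its product bond order at the transition state, and C9-O5 has covered 18% of the way to its product bond order. The chain of partner A can be read at the same point, with an O3-C7 bond order of 1.65 and a C7-C8 bond order of 1.20. The computed structure also carries a synchronicity of 0.91 at the transition state. As to where the saddle point lies along the path, the blind forecast that the transition state would be central does not hold: the saddle point is early.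

That leaves the energies, and a convention is needed for them: unless something else is named, an energy here is an enthalpy at ωB97M-V/def2-TZVP on geometries from B3LYP-D3(BJ)/def2-SVP in the gas phase, and a barrier is counted from the separated molecules. It helps a bench chemist to know what bending each molecule into shape costs, and here the electronic distortion energy of partner B at B3LYP-D3(BJ)/def2-SVP in the gas phase, 1.1 kcal/mol, is smaller than that of partner A, 10.4 kcal/mol. The contact between the bent molecules enters as well: the 10.4 kcal/mol of electronic energy to distort partner A, the 1.1 kcal/mol of electronic energy to distort partner B and the electronic interaction energy of -13.7 kcal/mol between them add up to the barrier of -2.2 kcal/mol in electronic energy above the separated molecules at B3LYP-D3(BJ)/def2-SVP in the gas phase. For the whole reaction the computed result is a reaction energy of -30.4 kcal/mol in enthalpy between the separate, relaxed molecules of the two sides at ωB97M-V/def2-TZVP//B3LYP-D3(BJ)/def2-SVP in the gas phase. The height of the climb depends on the functional used, and two of the other methods give a barrier in enthalpy above the separated molecules at M06-2X/def2-TZVP//B3LYP-D3(BJ)/def2-SVP in the gas phase that comes to 5.4 kcal/mol and a barrier in enthalpy above the separated molecules at ωB97X-D/def2-SVP//B3LYP-D3(BJ)/def2-SVP in the gas phase that comes to 2.5 kcal/mol. The reference method ends with a barrier in enthalpy above the separated molecules at ωB97M-V/def2-TZVP//B3LYP-D3(BJ)/def2-SVP in the gas phase that comes to 4.2 kcal/mol. The blind forecast of 12.0 kcal/mol for the barrier in enthalpy above the separated molecules at ωB97M-V/def2-TZVP//B3LYP-D3(BJ)/def2-SVP in the gas phase was 7.8 kcal/mol too high.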